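Which bonds have to be made and broken in `COc1cccc([C@@:6]2(C)[CH:7]=[CH:3][CH2:9][S:1]2(=O)=O)c1>>COc1cccc(/[C:6](C)=[CH:7]\[CH:3]=[CH2:9])c1.O=[S:1]=O`? C6-S1 and C9-S1 break. No pair of atoms that starts out unbonded ends up bonded, so the rest of the change is a rearrangement of single and double bonds along the carbon chain.

What does the ring hold as drawn? S1, C6, C7, C3 and C9 make up a five-membered ring, and the sulfur carries two doubly bonded oxygens as a sulfone. C7 and C3 share the one double bond of the ring, and C9 is a methylene group. C6 is a quaternary stereocentre that bears a methyl group and a meta-methoxyphenyl ring.

What becomes of the four carbons once the sulfur has gone? C6-C7 rises to a double bond, C3-C9 rises to a double bond, and C7-C3 drops to a single bond. The ring opens to the diene `[CH2:9]=[CH:3]/[CH:7]=[C:6](/C)c1cccc(OC)c1`, with a methylene end at C9. The sulfur departs with its two oxygens as sulfur dioxide, `O=S=O`.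

How is the diene drawn around C6? The meta-methoxyphenyl ring on C6 and the atom C3 on C7 stand on the same side of the C6-C7 double bond, and the methyl group stands across from C3. The aryl ring stays attached to C6 throughout, and the methoxy group stays in its meta position.

How high is the barrier to this loss of sulfur dioxide?

Each number in a solvent rests on single points at the gas-phase geometries, in electronic energy at B3LYP-D3(BJ)/def2-SVP, and is set against the gas phase; the barrier is counted from the minimum at the reactant end of the path; up to 0.5 kcal/mol counts as about the same. In the calculation, this step has a barrier of 17.6 kcal/mol in the gas phase.

In acetonitrile the conductor-like model raises the barrier by 1.1 kcal/mol and SMD raises it by 1.3 kcal/mol. In toluene the conductor-like model raises the barrier by 0.7 kcal/mol and SMD raises it by 0.5 kcal/mol: the second counts as about the same as in the gas phase. Between the two solvents in the conductor-like model the barrier differs by 0.4 kcal/mol, which counts as about the same.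

The charges are IAO charges. The labelled atoms are S1 and the four ring carbons C6, C7, C3 and C9: C6-S1 and C9-S1 break at the sulfur, C6-C7 rises to a double bond, C3-C9 rises to a double bond, and C7-C3 drops to a single bond. Signs aside, the labelled atoms bear 0.58 e less charge at the transition state than at the reactant end of the path. Of every 100 steps computed alike whose labelled atoms bear over 0.10 e less charge, signs aside, at the transition state, acetonitrile in the conductor-like model lowers the barrier in 31, leaves it about the same in 36 and raises it in 33: this step is one of the 33 with the higher barrier; in SMD acetonitrile raises this step's barrier. B3LYP-D3(BJ)/def2-SVP puts this step's gas-phase barrier too low: on the same geometries ωB97M-V/def2-TZVP gives 31.6 kcal/mol.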